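`OCC1(CO)[O:3][CH2:6]1`

What does the step below do at its reacting atoms, and how far is its barrier corrected? Next to the reacting atoms stand two hydroxymethyl groups, both on the ring carbon bonded to O3, while C6 bears H6a and H6b and no other group: `OCC1(CO)[O:3][CH2:6]1>>[H][H].OCC1(CO)[O+:3]=[C-:6]1`. A hydrogen-hydrogen bond forms, two carbon-hydrogen bonds break and a carbon-oxygen single bond becomes a double bond: this pattern the step shares with the other members of its class, steps that start from one molecule, all from two public data sets, all recomputed at one level. Membership goes by the changing bonds and by which of them share an atom, not by what else the molecule bears; the largest member has 8 non-hydrogen atoms.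

The reactant `OCC1(CO)[CH2:6][O:3]1` is one neutral molecule whose ring has three members: O3, C6 and the carbon bearing the two hydroxymethyl groups. Each of those groups ends in a hydroxyl, and neither holds a labelled atom. O3 is the ring oxygen, joined by single bonds to both ring carbons and uncharged as drawn. C6 is the methylene carbon of the ring, and the other ring carbon bears no hydrogen. C6-H6a breaks, C6-H6b breaks and the new bond H6a-H6b forms, in the same step. C6-O3 rises to a double bond. At the saddle point three of the four named atoms form a ring, and the fourth lies outside it. The step gives two products, the hydrogen molecule `[H][H]` and `OCC1(CO)[C-:6]=[O+:3]1`. New in the second are its formal charges, positive on O3 and negative on C6, and C6 now bears no hydrogen.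

Both barriers count from the minimum at the reactant end of the path, at B3LYP-D3(BJ)/def2-SVP, with geometries and harmonic frequencies of that level, as an ideal gas at 298.15 K and 1 atm; in this class one molecule passes through the saddle point. Zero-point energy, thermal enthalpy and entropy all change on the way up; the first two changes, and minus the temperature times the third, make the electronic barrier a free energy of activation. This step's barrier is 95.1 kcal/mol in electronic energy and 88.6 kcal/mol in free energy: a correction of -6.5 kcal/mol. Taken alone the entropy term amounts to -0.5 kcal/mol; with one molecule, translation is kept and rotation nearly so, and what changes is vibration. 64 of this class's steps give a median correction of -6.5 kcal/mol; their middle four fifths span -7.2 kcal/mol to -6.1 kcal/mol; the step told here lies inside that range. The rule to carry over: electronic barrier less 6.5 kcal/mol gives the barrier in free energy, within 0.7 kcal/mol for at least four in five counted steps. Checked on this step itself: 88.6 kcal/mol from the rule, 88.6 kcal/mol from the calculation, a distance of 0.0 kcal/mol, inside the margin.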